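The path starts at the reactant end of `COC(OC)[N+:9](=[CH2:6])[CH-:7]/[CH:8]=[C:3](/C)[CH3:4]>>COC(OC)[N:9]([CH3:6])/[CH:7]=[CH:8]\[C:3](C)=[CH2:4]`. As drawn, from left to right, this step is a [1,6] shift of hydrogen from a methyl group, cis to the dipole on the far carbon of the vinyl group, to the methylene end of a vinyl azomethine ylide, giving an N-methyl-1-aminodiene.

In the reactant, N9 bears three carbons: the carbon of the dimethoxymethyl group, the methylene carbon C6, joined to it by a double bond, and C7. The formal positive charge stands on N9 and the formal negative charge on C7. C7 is bonded to C8, C8 is doubly bonded to C3, and C3 carries two methyl groups, of which C4 is the one that holds H4. The chain C4, C3, C8, C7, N9, C6 counts six atoms, and H4 passes from one end of it to the other. As drawn, H4-C6 forms and H4-C4 breaks. The bonds of the chain rearrange in the same step: C4-C3 rises to a double bond, C8-C7 rises to a double bond, C3-C8 drops to a single bond, and N9-C6 drops to a single bond. C6 ends up as a methyl group on N9, C4 as a methylene end on C3, and the drawn product carries no formal charges. The dimethoxymethyl group stays on N9 throughout, and so does the second methyl group on C3.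

Numbers now enter from the calculation. What follows is electronic energy at B3LYP-D3(BJ)/def2-SVP in the gas phase, with each barrier counted from the minimum at the reactant end of the path, wherever nothing else is named. For the bonds, by bond order is meant the Wiberg bond order in the IAO basis, by charge the IAO charge. For H4 with its partners C4 and C6, at 4% of the stretch of the path in which the bonds change, the electronic energy at B3LYP-D3(BJ)/def2-SVP in the gas phase is 1.4 kcal/mol above the minimum at the reactant end of the path, with H4-C6 at 1.90 Å (bond order 0.11), H4-C4 at 1.14 Å (0.83).

Where does the transition state lie? 37% of the stretch of the path in which the bonds change lies before the transition state. Taking H4 with C4 and C6 again, at 37% of the stretch of the path in which the bonds change, the electronic energy at B3LYP-D3(BJ)/def2-SVP in the gas phase is 3.1 kcal/mol above the minimum at the reactant end of the path, with H4-C6 at 1.56 Å (bond order 0.32), H4-C4 at 1.25 Å (0.62). From the point at 37% of that stretch the energy has 29.5 kcal/mol yet to fall to the minimum at the product end of the path. The step has a reaction energy of -26.4 kcal/mol in electronic energy between the minima at the two ends of the path at B3LYP-D3(BJ)/def2-SVP in the gas phase.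

How high is the barrier of this step? The calculation gives a barrier of 3.1 kcal/mol in electronic energy above the minimum at the reactant end of the path at B3LYP-D3(BJ)/def2-SVP in the gas phase. Beside it stands a barrier of 5.4 kcal/mol in electronic energy above the minimum at the reactant end of the path at ωB97M-V/def2-TZVP//B3LYP-D3(BJ)/def2-SVP in the gas phase.

How much of their change have H4-C6 and H4-C4 made at the transition state? The two forming and breaking bonds have made 30% of their change in bond order at the transition state, on average: by that measure (under 40% early, over 60% late) it is early; where it lies on the way, in per cent of the stretch, is another measure. Along the path the bonds change in one stage.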